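In `N#Cc1cccc([S@:9](=O)[O:4][CH2:8][CH:7]=[CH2:2])c1>>N#Cc1cccc([S:9](=O)([CH2:2][CH:7]=[CH2:8])=[O:4])c1`, S9 carries three groups: a phenyl ring with a cyano group meta to the sulfur, an oxygen drawn double to it, and O4, drawn single to it. O4 bears the allyl chain: C8 is a methylene bonded to O4, C7 is a methine, and C2 is the terminal methylene of the C2-C7 double bond.

The step drawn here, read from left to right, is a [2,3] rearrangement of an allyl sulfinate to an allyl sulfone.

Which bonds change? The new bond C2-S9 forms, joining the terminal carbon of the double bond to sulfur, and C8-O4 breaks, parting the chain from its oxygen. In the same step C2-C7 drops to a single bond, C7-C8 rises to a double bond, and O4-S9 rises to a double bond.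

What ring do the reacting atoms make? At the saddle point S9, O4, C8, C7 and C2 form a ring of five atoms.

What is new in the product? S9 now bears two doubly bonded oxygens, the aryl ring and C2, and C8 is the terminal methylene of the new alkene.

Barriers from the reactant at its lowest located minimum, in electronic energy, in the gas phase, on geometries optimised at B3LYP-D3(BJ)/def2-SVP.

At B3LYP/def2-SVP this step's barrier is 36.3 kcal/mol, at B3LYP-D3(BJ)/def2-SVP 34.2 kcal/mol: a move by -2.1 kcal/mol.

The median move among 98 steps of its class computed alike is -1.2 kcal/mol; eight of ten are found in the span from -2.2 kcal/mol to +0.3 kcal/mol: this step lies inside that span.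

Here the allowance outweighs the class's median move, -1.2 kcal/mol; take what B3LYP/def2-SVP gives for the barrier of a next step computed alike, add the class's median, and the result estimates the B3LYP-D3(BJ)/def2-SVP barrier within an allowance of 1.5 kcal/mol: in the class itself that held for eight of ten or more of the steps.

Left as they are, this step's two barriers are 2.1 kcal/mol apart; with the median added the sum reads 35.1 kcal/mol and misses by 0.9 kcal/mol: within the allowance.

This step is itself among the 98 steps counted.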